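In `C=[CH:7][N:2](C)C.N/[CH:5]=[CH:8]\O>>C=[CH:7][CH:5](N)[CH:8](O)[N:2](C)C`, two methyl groups sit on N2 and a terminal methylene group sits on C7, while in the other molecule an amino group sits on C5 and a hydroxy group on C8. The steps of one class all share one pattern of changing bonds between the same elements; in this step a carbon-carbon bond forms, a carbon-nitrogen bond forms, a carbon-nitrogen bond breaks and a carbon-carbon double bond becomes a single bond; the members are steps that start from two molecules, taken from a public data set and computed anew. In the steps of one class the same bonds change and the same ones share an atom; the members have at most 10 non-hydrogen atoms. The molecule that holds N2 is an enamine: N2 is a tertiary nitrogen bonded to C7 and to two methyl carbons, and C7 is an alkene carbon carrying one hydrogen. The other molecule is a cis alkene, with C5 and C8 joined by the double bond, each carrying one hydrogen beside its amino or hydroxy group. The carbon-carbon bond C7-C5 forms between the two molecules, and the new bond N2-C8 joins the nitrogen to the carbon with the hydroxy group. In the same step N2-C7 breaks and C8-C5 drops to a single bond. At the saddle point the reacting atoms N2, C7, C5 and C8 form a ring of four atoms. In the product `C=[CH:7][CH:5](N)[CH:8](O)[N:2](C)C`, C7 bears C5 where it bore N2; C5 bears the amino group, a hydrogen, C7 and C8; and C8 bears the hydroxy group, the dimethylamino group, a hydrogen and C5. C5 and C8 are new stereocentres, each with four different substituents. Counted from the separated molecules: electronic energies, gas phase, geometries from B3LYP-D3(BJ)/def2-SVP throughout. -1.3 kcal/mol: by so much this step's barrier moves from M06-2X/def2-TZVP, 53.9 kcal/mol, to ωB97M-V/def2-TZVP, 52.6 kcal/mol. Its class, 217 steps computed alike, has a median of -0.9 kcal/mol for that change, with eight of ten from -2.0 kcal/mol to +0.2 kcal/mol: this step lies inside that span. Here the allowance outweighs the class's median move, -0.9 kcal/mol; take the barrier at M06-2X/def2-TZVP of a next step computed alike and add the median of its class; the barrier at ωB97M-V/def2-TZVP should lie within 1.1 kcal/mol of that: of the steps counted, eight of ten or more bear that out. With nothing added this step's barriers at M06-2X/def2-TZVP and at ωB97M-V/def2-TZVP lie 1.3 kcal/mol apart; the class's median added gives a sum of 53.0 kcal/mol, 0.4 kcal/mol away: within the allowance. This step is one of the 217 steps counted.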